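Here is the problem as it is set. We are given the step `[H]/[N:3]=[C:9](\O)C[CH2:5][C:8](=O)O>>O=[C:8](O)[NH:3][C:9]1(O)C[CH2:5]1`, and we are asked how high the barrier is and how long C5-C9, C8-N3 and C5-C8 are at the transition state. For the convention, energies are given in electronic energy at B3LYP-D3/TZVP in the gas phase, unless something else is named, and a barrier is counted from the reactant as the data set optimised it on its own. The energies are the RGD1 data set's own, at B3LYP-D3/TZVP; the set assigned the saddle point to this reaction with a trained classifier and reports no path followed from it at a DFT level; bond orders and charges are ours, at B3LYP-D3(BJ)/def2-SVP on the data set's geometries.

Let us read the structures. In the reactant, C5 is a methylene carbon that carries the carboxyl carbon C8, and one further methylene carbon stands between C5 and C9. C9 bears a hydroxyl group and is double-bonded to N3. In the product, C8 sits on N3, and C5, C9 and the methylene carbon between them make a small carbon ring. So C5-C8 breaks, C8-N3 forms, C5-C9 forms, and C9-N3 drops to a single bond. The four reacting atoms C5, C8, N3 and C9 form a ring of four at the saddle point.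

What do we have to settle? How costly the shift of the carboxyl group from carbon to nitrogen is, and where C8 stands between its two partners at the saddle point.

The forecaster reasoned that a strong, unactivated carbon-carbon bond has to be given up. It thought that a planar acyl-type carbon would be a reluctant migrating group. The forecaster argued that the closing small ring would squeeze the saddle point into acute angles. It reasoned that the nitrogen should be a weak nucleophile, and that nothing in the gas phase would help. From these points one would expect a very demanding skeletal rearrangement. For the geometry, the forecaster pictured a synchronous handover of C8, with both of its contacts expected to be long and weak. It thought that the contact to nitrogen should be slightly the shorter of the two.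

Now the height of the climb. The calculation gives a barrier of 82.5 kcal/mol in electronic energy at B3LYP-D3/TZVP in the gas phase (above the reactant as the data set optimised it on its own). On the barrier: the blind forecast of 75.0 kcal/mol for the barrier in electronic energy at B3LYP-D3/TZVP in the gas phase (above the reactant as the data set optimised it on its own) lies 7.5 kcal/mol under the calculated value. For the balance of the two sides the calculation gives a 14.9 kcal/mol reaction energy in electronic energy at B3LYP-D3/TZVP in the gas phase (between the molecules of the two sides, each as the data set optimised it on its own). For the way back it gives a 67.6 kcal/mol reverse barrier in electronic energy at B3LYP-D3/TZVP in the gas phase (above the product as the data set optimised it on its own).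

Next, where is C8? At the saddle point the calculation puts C5-C9 at 2.17 Å and C8-N3 at 1.48 Å and C5-C8 at 2.37 Å at the transition state. On the new bond to nitrogen: the forecast of 2.10 Å for C8-N3 is 0.62 Å longer than the calculated value. On the breaking bond: the forecast of 2.15 Å for C5-C8 is 0.22 Å shorter than the calculated value.

How much bonding does each contact carry? For this question, bond orders are Wiberg bond orders in the IAO basis and charges are IAO charges, at B3LYP-D3(BJ)/def2-SVP on the data set's geometries. The calculation finds C8-N3 with a bond order of 0.86 at the transition state and C5-C8 with a bond order of 0.26. For the ring closure, the bond order of C8-N3 at the transition state, 0.86, is larger than that of C5-C9, 0.26. On how far each has come: C5-C9 has made 27% of its change in bond order at the transition state, and C8-N3 has made 72% of its change in bond order. For the breaking bond, C5-C8 has made 74% of its change in bond order. The remaining member of the four-atom ring appears as C9-N3 with a bond order of 1.28.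

And what is left on C5 there? The calculation shows C5 with a charge of -0.55 e and C8 with a charge of 0.57 e.

Answer: a barrier of 82.5 kcal/mol in electronic energy at B3LYP-D3/TZVP in the gas phase (above the reactant as the data set optimised it on its own); C5-C9 at 2.17 Å and C8-N3 at 1.48 Å and C5-C8 at 2.37 Å at the transition state.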